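Which bonds have to be made and broken in `CO[C:3]([CH:4]=[CH2:8])=[CH2:5].O=C[C:1]#[C:6]c1ccccc1>>CO[C:3]1=[CH:4][CH2:8][C:6](c2ccccc2)=[C:1](C=O)[CH2:5]1`?

As drawn, from left to right, this step is a Diels-Alder reaction with an alkyne as the dienophile. Turning an acyl group about its bond to the alkyne carbon can give more than one saddle point, and only one of them is given here, so its barrier is not shown to be the lowest; a check of eight reactions of amide, aldehyde, trifluoromethyl ketone and diester alkynes (b3lyp-d3bj with def2-svp, up to five starts each) found two to four, the two lowest about the same in height on six, close on two.

C8-C6 forms, C5-C1 forms, and these two new bonds each join an end of the diene to a carbon of the alkyne. No bond is gone outright: the remaining changes are changes of bond order. C3-C5 drops to a single bond, C8-C4 drops to a single bond, C4-C3 rises to a double bond, and C6-C1 drops to a double bond.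

Now the molecules. The diene `[CH2:8]=[CH:4][C:3](=[CH2:5])OC` is a chain of four carbons running C5, C3, C4, C8. C5 and C8 are its methylene ends, and C4 bears one hydrogen. C3 bears no hydrogen and carries a methoxy group through its oxygen. The alkyne `O=C[C:1]#[C:6]c1ccccc1` has C1 and C6 at its triple bond: C1 carries an aldehyde group and C6 carries a phenyl ring.

The product `CO[C:3]1=[CH:4][CH2:8][C:6](c2ccccc2)=[C:1](C=O)[CH2:5]1` is one molecule with a six-membered ring of carbons, running C3, C4, C8, C6, C1, C5 round the ring. The methoxy-bearing C3 and the aldehyde-bearing C1 have C5 between them, while C8 stands next to the phenyl-bearing C6. C5 and C8 are the two methylene carbons of the ring, and they keep its two double bonds apart.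

All energies are electronic energies in the gas phase; each reaction energy is taken between the separate, relaxed molecules of the two sides; both levels are run on one set of geometries, from B3LYP-D3(BJ)/def2-SVP. For this step the calculation gives a reaction energy of -62.9 kcal/mol at M06-2X/def2-TZVP and of -66.0 kcal/mol at ωB97M-V/def2-TZVP: the reaction energy shifts by -3.1 kcal/mol. Among the 393 steps counted for this class, the shift has a median of -3.6 kcal/mol, eight of ten from -4.7 kcal/mol to -2.4 kcal/mol; this step is among those counted and lies inside that span. For a further step of this class, the reaction energy at ωB97M-V/def2-TZVP is estimated as the one at M06-2X/def2-TZVP less 3.6 kcal/mol, give or take 1.2 kcal/mol, as far as that span reaches from the median; it is the shift's spread that the margin measures: how near either level comes to the true value is another matter. Worked on this step, -62.9 kcal/mol less 3.6 kcal/mol makes -66.5 kcal/mol, against -66.0 kcal/mol at ωB97M-V/def2-TZVP, 0.5 kcal/mol away, inside the margin; if the 3.6 kcal/mol is left out, the gap comes to 3.1 kcal/mol.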